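In `C[N:8]=[CH2:6].C=C(C)[CH:1](C)[NH2:9]>>[H]/[N:9]=[C:1](/C)C(=C)C.C[NH:8][CH3:6]`, the partner with the carbon-nitrogen double bond is an imine: C6 is a methylene end and N8 bears a methyl group. The other molecule is a primary amine: C1 bears H1, a methyl group and an isopropenyl group, and N9 on C1 bears H9 and one further hydrogen. The bonds that change in this step: a carbon-hydrogen bond forms, a hydrogen-nitrogen bond forms, a carbon-hydrogen bond breaks, a hydrogen-nitrogen bond breaks, a carbon-nitrogen single bond becomes a double bond and a carbon-nitrogen double bond becomes a single bond; the members of its class, steps that start from two molecules, drawn from a public data set and recomputed here, share this pattern. Of a structure only the changing bonds, and which of them have an atom in common, decide on membership; 9 non-hydrogen atoms is the largest member's size. C1 and N9 are bonded neighbours, as are C6 and N8, so the two hydrogens leave adjacent atoms of the amine and arrive on adjacent atoms of the imine. One hydrogen passes from carbon to carbon: H1-C1 breaks and C6-H1 forms. The other passes from nitrogen to nitrogen: H9-N9 breaks and N8-H9 forms. C1-N9 rises to a double bond, and C6-N8 drops to a single bond. At the saddle point the reacting atoms C1, H1, C6, N8, H9 and N9 form a ring of six atoms. The products are a new imine, in which C1 bears no hydrogen and N9 bears one, and dimethylamine, in which C6 is a methyl group and N8 bears the former H9. Both barriers are electronic energies in the gas phase, counted from the separated molecules, on geometries from B3LYP-D3(BJ)/def2-SVP. From B3LYP-D3(BJ)/def2-SVP to ωB97M-V/def2-TZVP this step's barrier goes from 26.1 kcal/mol to 38.5 kcal/mol: by +12.4 kcal/mol. In its class, 33 steps computed alike, the same change comes to +10.6 kcal/mol in the median and to between +10.0 kcal/mol and +12.0 kcal/mol in eight of ten: this step lies over the upper end of that span. A next step of this class computed alike: its barrier at B3LYP-D3(BJ)/def2-SVP plus the class's median, give or take 1.4 kcal/mol, is what to expect at ωB97M-V/def2-TZVP: it held in eight of ten or more of these steps. Left as it stands, this step's 26.1 kcal/mol at B3LYP-D3(BJ)/def2-SVP lies 12.4 kcal/mol from its barrier at ωB97M-V/def2-TZVP; with the median added the sum reads 36.7 kcal/mol and misses by 1.8 kcal/mol: outside the allowance. This step belongs to the 33 steps counted.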